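`C[C:4]1(C)[CH:9]=[CH:8][CH:6]=[C:2](c2cccc(Cl)c2)[S:1]1`

Start with the drawing. The reactant is a six-membered ring made of S1, C2, C6, C8, C9 and C4. Sulfur has two ring neighbours. C4 is a saturated carbon that carries two methyl groups, and C2 carries a phenyl ring with a chlorine in the meta position. C6, C8 and C9 each carry one hydrogen.

The step reads `C[C:4]1(C)[CH:9]=[CH:8][CH:6]=[C:2](c2cccc(Cl)c2)[S:1]1>>C[C:4](C)=[CH:9]/[CH:8]=[CH:6]\[C:2](c1cccc(Cl)c1)=[S:1]`.

The step drawn here, read from left to right, is a six-electron ring opening of a 2H-thiopyran, in which the bond from sulfur to the saturated ring carbon breaks, to an open-chain thiocarbonyl compound with a cis middle double bond.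

S1-C4 breaks. S1-C2 rises to a double bond. C4-C9 rises to a double bond, and so does C8-C6. C9-C8 drops to a single bond, and C6-C2 drops to a single bond.

As a chemist planning around this compound, I want one number for that change, but one saddle point can carry several. How high is the barrier to opening the ring? Where does it stand once the bare electronic energy gives way to zero-point energy, enthalpy and free energy? What do other methods give on the same geometries? And where does the step end?

One convention covers what comes next: energies are given in electronic energy at ωB97M-V/def2-TZVP//B3LYP-D3(BJ)/def2-SVP in the gas phase, unless something else is named, and a barrier is counted from the reactant at its lowest located minimum. For the ring opening, the calculation finds a barrier in electronic energy above the reactant at its lowest located minimum at ωB97M-V/def2-TZVP//B3LYP-D3(BJ)/def2-SVP in the gas phase that comes to 31.6 kcal/mol.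

Now the kind of energy. With zero-point energy included, the step has a barrier in electronic energy with zero-point energy above the reactant at its lowest located minimum at ωB97M-V/def2-TZVP//B3LYP-D3(BJ)/def2-SVP in the gas phase that comes to 30.2 kcal/mol. Enthalpy brings a barrier in enthalpy above the reactant at its lowest located minimum at ωB97M-V/def2-TZVP//B3LYP-D3(BJ)/def2-SVP in the gas phase that comes to 30.2 kcal/mol.

The free energy of activation is the gap in free energy between the saddle point and the reactant, the quantity that enters a rate equation.

Taken in its harmonic form, free energy gives a barrier in free energy (harmonic, 1 atm) above the reactant at its lowest located minimum at ωB97M-V/def2-TZVP//B3LYP-D3(BJ)/def2-SVP in the gas phase that comes to 30.2 kcal/mol. Changing the standard state gives a barrier in free energy (harmonic, 1 M) above the reactant at its lowest located minimum at ωB97M-V/def2-TZVP//B3LYP-D3(BJ)/def2-SVP in the gas phase that comes to 30.2 kcal/mol. A separate treatment of the low modes leads to a barrier in free energy (low modes after Grimme, 1 atm) above the reactant at its lowest located minimum at ωB97M-V/def2-TZVP//B3LYP-D3(BJ)/def2-SVP in the gas phase that comes to 30.1 kcal/mol. Changing the standard state once more, the step shows a barrier in free energy (low modes after Grimme, 1 M) above the reactant at its lowest located minimum at ωB97M-V/def2-TZVP//B3LYP-D3(BJ)/def2-SVP in the gas phase that comes to 30.1 kcal/mol.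

The same corrections can be read on the geometry's own level. There, going from electronic energy to free energy (harmonic, 1 M) at B3LYP-D3(BJ)/def2-SVP in the gas phase lowers the barrier, counted from the reactant at its lowest located minimum, by 1.4 kcal/mol. Likewise, going from electronic energy to free energy (low modes after Grimme, 1 M) at B3LYP-D3(BJ)/def2-SVP in the gas phase lowers the barrier, counted from the reactant at its lowest located minimum, by 1.5 kcal/mol.

Next, keep the geometries and change the method used for the energy. The barrier in electronic energy above the reactant at its lowest located minimum in the gas phase, always with the saddle point and the minima on both sides as optimised at B3LYP-D3(BJ)/def2-SVP, comes to 23.7 kcal/mol at B3LYP-D3(BJ)/def2-SVP, 29.7 kcal/mol at M06-2X/6-31G(d), 30.3 kcal/mol at ωB97X-D/def2-TZVP and 31.6 kcal/mol at ωB97M-V/def2-TZVP. Against the geometry's own level, in electronic energy in the gas phase, the change from B3LYP-D3(BJ)/def2-SVP to M06-2X/6-31G(d)//B3LYP-D3(BJ)/def2-SVP raises the barrier, counted from the reactant at its lowest located minimum, by 6.0 kcal/mol. For the other method on the same footing, in electronic energy in the gas phase, the change from B3LYP-D3(BJ)/def2-SVP to ωB97X-D/def2-TZVP//B3LYP-D3(BJ)/def2-SVP raises the barrier, counted from the reactant at its lowest located minimum, by 6.6 kcal/mol.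

That leaves the open-chain end of the path. The step has a 16.3 kcal/mol reaction energy in electronic energy between the minima at the two ends of the path at B3LYP-D3(BJ)/def2-SVP in the gas phase. It also shows a 22.0 kcal/mol reaction energy in electronic energy between the minima at the two ends of the path at ωB97M-V/def2-TZVP//B3LYP-D3(BJ)/def2-SVP in the gas phase.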